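Which bonds have to be made and broken in `C=C[C:1]#[N+:3][O-:5].CC(C)N(C)[C:4]#[N:7]>>C=C[c:1]1[n:3][o:5][c:4](N(C)C(C)C)[n:7]1`?

The bonds to be made are C1-N7 and O5-C4, and no bond between two labelled atoms is broken outright. As drawn, from left to right, this step is a 1,3-dipolar cycloaddition of a nitrile oxide to a nitrile.

Take the two molecules one at a time. In the nitrile oxide `C=C[C:1]#[N+:3][O-:5]`, C1 is triple-bonded to N3, N3 carries a formal positive charge, and O5, bonded to N3, carries a formal negative charge. The chain C1, N3, O5 therefore has a carbon at one end and an oxygen at the other. C1 also bears a vinyl group, and the double bond of that group is drawn the same on both sides of the reaction.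

In the nitrile `CC(C)N(C)[C:4]#[N:7]`, C4 is triple-bonded to N7 and also bears an unlabelled amine nitrogen. The three bonds of that nitrogen go to C4, to a methyl group and to an isopropyl group, and all three are drawn the same on both sides. This molecule has no formal charges.

Now pair the ends. C1 of the chain meets N7, and O5 meets C4, so the carbon end of the chain bonds to the nitrogen of the nitrile and the oxygen end bonds to its carbon.

Write the product with localised bonds. C1-N3 drops to a double bond, and N7-C4 also drops to a double bond. N3-O5 is a single bond as drawn on both sides.

The product `C=C[c:1]1[n:3][o:5][c:4](N(C)C(C)C)[n:7]1` is one neutral molecule with a new five-membered ring, in which C1 bears the vinyl group and C4 bears the amine nitrogen.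

Both barriers count from the separated molecules, at B3LYP-D3(BJ)/def2-SVP, with geometries and harmonic frequencies of that level, as ideal gases at 298.15 K and 1 atm each; in this class two molecules meet at the saddle point. The Gibbs free energy of activation is the electronic barrier plus the changes in zero-point energy and thermal enthalpy, plus the entropy term, which is minus the temperature times the change in entropy. This reaction's barrier: 6.8 kcal/mol in electronic energy, 19.6 kcal/mol in free energy; the correction is +12.8 kcal/mol. By itself the entropy term is +12.4 kcal/mol: two molecules that moved freely are one unit at the saddle point, and that motion is now vibration. 56 reactions of the class are counted: their median correction is +12.7 kcal/mol, and four of five run from +11.7 kcal/mol to +13.6 kcal/mol; here it lies inside that range. Adding 12.7 kcal/mol to the electronic barrier of each of these reactions gave the one in free energy to within 1.0 kcal/mol in at least four cases in five: the margin to keep. Here: 19.5 kcal/mol by the sum, 19.6 kcal/mol by the calculation: 0.1 kcal/mol apart, inside the margin.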